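`COc1ccc([C:3]2=[CH:9][C@@H:1]3[O:8][C:5](=O)[C@@:2]2(F)[CH:6]=[CH:10]3)cc1>>O=[C:5]=[O:8].COc1ccc(-[c:3]2[c:2](F)[cH:6][cH:10][cH:1][cH:9]2)cc1`

`C[Si](C)(C)[C:3]1=[CH:9][C@@H:1]2[O:8][C:5](=O)[C@@:2]1(F)[CH:6]=[CH:10]2>>O=[C:5]=[O:8].C[Si](C)(C)[c:3]1[c:2](F)[cH:6][cH:10][cH:1][cH:9]1`

The two reactions shown share their class: either one, taken from left to right as drawn, is a retro-Diels-Alder loss of carbon dioxide from the bicyclic adduct of a 2-pyrone and an alkyne.

One group separates the two structures: the 4-methoxyphenyl member carries a 4-methoxyphenyl group on C3, and the trimethylsilyl member carries a trimethylsilyl group on that same carbon. On the left-hand side of each reaction stands one molecule, a bicycle with bridgehead carbons C1 and C2. Three bridges of two atoms each link them: C3 and C9, C6 and C10, C5 and O8. C2 also bears the fluorine, and C5 bears a carbonyl oxygen. On the right-hand side of each reaction stand two molecules: carbon dioxide, made of C5, O8 and the carbonyl oxygen, and a benzene ring built from C1, C2, C3, C6, C9 and C10. Two bonds break, C2-C5 and C1-O8, and no new bond forms between atoms that were apart on the left. O8-C5 rises to a double bond. In the benzene ring C2-C3, C2-C6, C1-C9 and C10-C1 gain double-bond character, and C3-C9 and C6-C10, the double bonds of the bicycle, become ring bonds of the benzene. The group is on neither breaking bond. On the left-hand side it stands on C3, a carbon of the C3-C9 double bond, bonded to C2, which is one end of the breaking C2-C5 bond. On the right-hand side it stands on C3 of the benzene ring, next to C2, which carries the fluorine.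

Structures are not part of the comparison: reactants and products are those optimised at B3LYP-D3(BJ)/def2-SVP for both levels; gas phase and electronic energy are common to the four reaction energies; right-hand side less left-hand side, taken between the separate, relaxed molecules of the two sides: that is either member's reaction energy; lower means more negative or less positive, and a lower member is named only where the two differ by more than 1.0 kcal/mol. The 4-methoxyphenyl member's reaction energy at M06-2X/def2-TZVP amounts to -49.1 kcal/mol, the trimethylsilyl member's to -47.6 kcal/mol, so that the 4-methoxyphenyl member lies 1.5 kcal/mol lower. The reaction energies at ωB97M-V/def2-TZVP are -46.5 kcal/mol (the 4-methoxyphenyl member) and -45.1 kcal/mol (the trimethylsilyl member); the two differ by 1.4 kcal/mol, with the 4-methoxyphenyl member the lower. The difference, the trimethylsilyl member's reaction energy less the 4-methoxyphenyl member's, is itself a reaction energy: that of a formal exchange, the trimethylsilyl member's reaction run forwards and the 4-methoxyphenyl member's run backwards. Putting ωB97M-V/def2-TZVP in place of M06-2X/def2-TZVP shifts the 4-methoxyphenyl member's reaction energy by +2.6 kcal/mol and the trimethylsilyl member's by +2.5 kcal/mol; the difference between the two changes by 0.1 kcal/mol, from +1.5 kcal/mol to +1.4 kcal/mol. In this class, where 326 pairs of 245 reactions are counted, by size, reaction energies shift by 2.7 kcal/mol in the median and differences change by 0.2 kcal/mol; eight in ten differences change by no more than 0.3 kcal/mol; ranking is possible at M06-2X/def2-TZVP for 242 pairs: at ωB97M-V/def2-TZVP the ranking comes out the same in 228, opposite in none, too close to call in 14; that count includes this pair. For a pair of the class that was not counted, the difference at M06-2X/def2-TZVP is kept as the estimate at ωB97M-V/def2-TZVP, with 0.3 kcal/mol either way covering eight cases out of ten; in 228 of the 242 ranked pairs the lower member stays the same; single reaction energies are shifted at least twice as much, 2.7 kcal/mol against 0.2 kcal/mol in the median; the accuracy of either level is not what these counts test. For this pair the rule is off by 0.1 kcal/mol, a miss within the 0.3 kcal/mol that covers eight pairs in ten; the 4-methoxyphenyl member stays the lower member, at M06-2X/def2-TZVP and at ωB97M-V/def2-TZVP.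

How often such an estimate holds was counted on some computed cases of the class; for further cases it may hold less often.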